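Here is a reaction, `CO[C:5](=[CH2:1])[CH-:3][N+:9]#[C:6]C1OCCO1>>CO[C:5]1=[CH:3][N:9]=[C:6](C2OCCO2)[CH2:1]1`: how high is its barrier, and where does its transition state lie?

Let us take it patiently and begin at the reactant end of the path, reading the left-hand side alone. Walk along the labels. C1 is a methylene end, joined by a double bond to C5. C5 also carries a methoxy group and is joined to C3 by a single bond. C3 holds one hydrogen and the formal negative charge. Next comes N9 with the formal positive charge, bound to C3 on one side and to C6 by a triple bond on the other. C6 carries a dioxolane ring, attached through the ring carbon that stands between the two oxygens. So the chain runs C1, C5, C3, N9, C6, and its two ends are unbonded.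

Now the right-hand side. The product holds a new five-membered ring with one nitrogen in it. Its ring atoms are C5, C3, N9, C6 and C1. C6-C1 is the new bond that closes it. C5-C1 drops to a single bond, and C3-C5 rises to a double bond. C6-N9 is drawn triple on the left and double on the right. The formal charges of the left-hand side are gone. The methoxy group stays on C5 and the dioxolane ring stays on C6. C1 holds two hydrogens and C3 one on both sides.

The step drawn here, read from left to right, is a 1,5-electrocyclisation of a C-vinyl nitrile ylide.

With the structures read, two conventions come in. Energies are given in electronic energy at B3LYP-D3(BJ)/def2-SVP in the gas phase and a barrier is counted from the minimum at the reactant end of the path, unless something else is named. Likewise, charges are IAO charges and bond orders are Wiberg bond orders in the IAO basis.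

Now we can follow the path. Look at the pair C6 and C1: 2% into the stretch of the path in which the bonds change, the electronic energy at B3LYP-D3(BJ)/def2-SVP in the gas phase stands at 10.4 kcal/mol above the minimum at the reactant end of the path; C6-C1 is 2.75 Å long (bond order 0.12).

Where does the transition state lie? The transition state is reached at 29% of the stretch of the path in which the bonds change. How far has the bond change come there? Judged by how far the bond change has come at the transition state, 23% (under 40% early, over 60% late), the transition state is early; the per cent of the stretch says where it lies on the way, which is another measure. How high is that barrier? The calculation gives a 12.9 kcal/mol barrier at B3LYP-D3(BJ)/def2-SVP in the gas phase, in electronic energy, above the minimum at the reactant end of the path. Beside it stands an 11.6 kcal/mol barrier at ωB97M-V/def2-TZVP//B3LYP-D3(BJ)/def2-SVP in the gas phase, in electronic energy, above the minimum at the reactant end of the path.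

The path runs in one stage. At what point of the stretch is C6-C1 through the middle of its change? C6-C1 has made half of its change by 50% of the stretch of the path in which the bonds change.

Look again at C6-C1: 51% into the stretch of the path in which the bonds change, the electronic energy at B3LYP-D3(BJ)/def2-SVP in the gas phase stands at 9.0 kcal/mol above the minimum at the reactant end of the path; C6-C1 is 2.19 Å long (bond order 0.54). The point at 51% of that stretch is not the path's end: its energy stands 46.7 kcal/mol above the minimum at the product end of the path. The step as drawn has a -37.7 kcal/mol reaction energy at B3LYP-D3(BJ)/def2-SVP in the gas phase, in electronic energy, between the minima at the two ends of the path. With the geometries unchanged, a better level, ωB97M-V/def2-TZVP, gives this step a reaction energy of -45.0 kcal/mol.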